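Begin with the reactant, here with the atoms of channel 2 labelled: `N[C:6](=O)/[C:5](N)=[N:4]\[OH:3]`. C5 carries an amino group and a double bond to N4, and N4 carries a hydroxyl group, with O3 as its oxygen. Bonded to C5 sits C6, the carbon of an amide group. The same molecule with the labels of channel 1 is `N/[C:5](=N/O)[C:6](=[O:8])[NH2:2]`: N2 is the amide nitrogen on C6, and O8 is the carbonyl oxygen.

Two channels share this reactant. Both cut the molecule in two at C6-C5, and each forms one new bond and breaks two. Channel 2 is drawn as `N[C:6](=O)/[C:5](N)=[N:4]\[OH:3]>>N[C:6](=O)[OH:3].N[C:5]#[N:4]`. Here C6-O3 forms, O3-N4 breaks, and C5-N4 rises to a triple bond. The hydroxyl oxygen sits on C6 in the product `N[C:6](=O)[OH:3]`, and the other product is `[N:4]#[C:5]N`, which holds C5 and N4. At the transition state C6, C5, N4 and O3 form a ring of four atoms.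

Channel 1 is drawn as `N/[C:5](=N/O)[C:6](=[O:8])[NH2:2]>>[O+:8]#[C-:6].N[C:5](=NO)[NH2:2]`. Here C5-N2 forms, C6-N2 breaks, and C6-O8 rises to a triple bond. The amide nitrogen sits on C5 in the product `N[C:5]([NH2:2])=NO`, and C6 and O8 make up the other product, `[C-:6]#[O+:8]`. At the transition state C5, C6 and N2 form a ring of three atoms, and C6-O8 lies outside it.

Any synthetic chemist reads all of that from the drawing. The drawing leaves other matters open. For how far a bond has changed, one measure serves here: bond orders are Wiberg bond orders in the IAO basis, at B3LYP-D3(BJ)/def2-SVP on the data set's geometries. At each saddle point, how long are the changing bonds, and how far has each come? How high is each barrier? And what in the two saddle points goes with the gap between the barriers?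

Take channel 2. Its saddle point shows 1.65 Å for C6-O3 and 1.69 Å for C6-C5 and 1.98 Å for O3-N4 at the transition state of channel 2. On average the three forming and breaking bonds stand at 48% of their change in bond order. Among those three bonds, at the transition state of channel 2, C6-O3 is further along than C6-C5, and at the transition state of channel 2, C6-C5 is less advanced than O3-N4. Then C6-O3 against O3-N4: C6-O3 and O3-N4 are about equally far along at the transition state of channel 2.

Turn to channel 1. Its saddle point shows 1.68 Å for C5-N2 and 1.57 Å for C6-C5 and 1.69 Å for C6-N2 at the transition state of channel 1. On average the three forming and breaking bonds stand at 38% of their change in bond order. The bond cut in both channels stands here beside the two others: at the transition state of channel 1, C5-N2 is further along than C6-C5, and C6-N2 is further along than C6-C5 at the transition state of channel 1.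

Now the heights of the two saddle points. Unless something else is named, an energy here is an electronic energy at B3LYP-D3/TZVP in the gas phase, and a barrier is counted from the reactant as the data set optimised it on its own. The energies are the RGD1 data set's own, at B3LYP-D3/TZVP; the set assigned each saddle point to its reaction with a trained classifier and reports no path followed from any of them at a DFT level; bond orders and charges are ours, at B3LYP-D3(BJ)/def2-SVP on the data set's geometries. Set side by side, from channel 1 to channel 2 the barrier in electronic energy at B3LYP-D3/TZVP in the gas phase (above the reactant as the data set optimised it on its own) goes down by 27.9 kcal/mol, from 86.5 kcal/mol to 58.6 kcal/mol. Channel 2 has the lower barrier of the two channels told here. The two product sides come next: the reaction energy in electronic energy at B3LYP-D3/TZVP in the gas phase (between the molecules of the two sides, each as the data set optimised it on its own) on channel 1, 17.2 kcal/mol, is higher than that on channel 2, -17.8 kcal/mol.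

What sets the two saddle points apart? On where each one stands: the transition state of channel 2 is central, and the transition state of channel 1 is early. How evenly do the changing bonds share the change in each picture? The synchronicity at the transition state of channel 1, 0.70, is smaller than that at the transition state of channel 2, 0.84. The bond common to both channels remains. C6-C5 at the transition state of channel 2, 1.69 Å, is longer than that bond at the transition state of channel 1, 1.57 Å. Does the C6-C5 distance at the transition state go along with the barrier in this pair? In this pair the lower barrier in electronic energy at B3LYP-D3/TZVP in the gas phase goes with the longer C6-C5 distance at the transition state.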